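Begin with the bonds that have to be made. In `C=CC[N+:3](=[CH2:7])[O-:5]`, C7 is double-bonded to N3 and O5 is bonded to the same nitrogen, and both of those ends need a new partner. In `C1CC1[C:1]#[CH:9]`, C1 and C9 are the two carbons of the triple bond, and they are the partners on offer. No bond breaks here: C7-N3 drops to a single bond and C1-C9 drops to a double bond, whichever way the atoms pair. Pairing C7 and O5 with C1 and C9 links N3, C7, both alkyne carbons and O5, so a five-membered ring closes.

So where is the fork? Look at what each alkyne carbon carries. C1 bears the cyclopropyl ring and C9 bears a hydrogen. One pairing forms C7-C9 and O5-C1, `C=CC[N+:3](=[CH2:7])[O-:5].C1CC1[C:1]#[CH:9]>>C=CC[N:3]1[CH2:7][CH:9]=[C:1](C2CC2)[O:5]1`, which puts the substituted carbon on oxygen in `C=CC[N:3]1[CH2:7][CH:9]=[C:1](C2CC2)[O:5]1`. The other forms C7-C1 and O5-C9, `C=CC[N+:3](=[CH2:7])[O-:5].C1CC1[C:1]#[CH:9]>>C=CC[N:3]1[CH2:7][C:1](C2CC2)=[CH:9][O:5]1`, which puts the substituted carbon next to C7 and leaves C9 on oxygen in `C=CCN1CC(C2CC2)=CO1`. Call these the path with the substituted carbon at oxygen and the path with the substituted carbon at carbon.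

You now have questions to carry along. How far have the new bonds come at each transition state? How high is each barrier? Which pairing has the lower barrier, and what differs between the two transition states?

Take the bonds. To follow them you need a yardstick, and by bond order is meant the Wiberg bond order in the IAO basis, at B3LYP-D3(BJ)/def2-SVP. Start with the path that puts the substituted carbon at oxygen. At its transition state the reacting atoms form a ring of five atoms. In the calculation, C7-C9 stands at 36% of its change in bond order at the transition state of the substituted carbon at oxygen path, and O5-C1 stands at 26% of its change in bond order. What about the pair as a whole? The two forming bonds have made 31% of their change in bond order on average.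

Now the other pairing, whose transition state also has a ring of five reacting atoms. Here C7-C1 stands at 34% of its change in bond order at the transition state of the substituted carbon at carbon path, and O5-C9 stands at 29% of its change in bond order. How do those two compare? C7-C1 and O5-C9 are about equally far along at the transition state of the substituted carbon at carbon path. And the pair as a whole? The two forming bonds have made 31% of their change in bond order on average at the transition state of the substituted carbon at carbon path.

Now you can ask how high these two transition states stand. You need one convention for that. Energies are given in electronic energy at ωB97M-V/def2-TZVP//B3LYP-D3(BJ)/def2-SVP in the gas phase, unless something else is named, and a barrier is counted from the separated molecules. Setting the two paths next to each other, going from the substituted carbon at oxygen path to the substituted carbon at carbon path raises the barrier in electronic energy above the separated molecules at ωB97M-V/def2-TZVP//B3LYP-D3(BJ)/def2-SVP in the gas phase by 1.3 kcal/mol, from 12.8 kcal/mol to 14.1 kcal/mol. So what is the verdict? The substituted carbon at oxygen path is favoured over the substituted carbon at carbon path, of the paths computed.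

What sets the two transition states apart? Take it one question at a time. Where do they stand on the way from the separated molecules to the ring? The transition state is early in both paths. Does one pairing have its new bonds further on, on average? The mean share of their change in bond order that the two forming bonds have made at the transition state of the substituted carbon at oxygen path, 31%, and that at the transition state of the substituted carbon at carbon path, 31%, are about the same. How evenly do the two new bonds of each path move? The synchronicity at the transition state of the substituted carbon at oxygen path, 0.84, is smaller than that at the transition state of the substituted carbon at carbon path, 0.93. And the products, which carry the cyclopropyl ring at different ring positions? The reaction energy in electronic energy between the separate, relaxed molecules of the two sides at ωB97M-V/def2-TZVP//B3LYP-D3(BJ)/def2-SVP in the gas phase on the substituted carbon at carbon path, -49.9 kcal/mol, is higher than that on the substituted carbon at oxygen path, -52.6 kcal/mol. Last, take the method used for the geometries and look at the two barriers there: the barrier in electronic energy above the separated molecules at B3LYP-D3(BJ)/def2-SVP in the gas phase on the substituted carbon at oxygen path, 7.8 kcal/mol, is lower than that on the substituted carbon at carbon path, 9.5 kcal/mol.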